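The question is which bonds have to be made and broken, by atom label, in `COC(=O)[C:7]#[N+:1][N-:3]C.COC[C:5]#[N:2]>>COC[c:5]1[n:3](C)[n:1][c:7](C(=O)OC)[n:2]1`, and how high the barrier of this step stands.

As drawn, from left to right, this step is a 1,3-dipolar cycloaddition of a nitrile imine to a nitrile.

C7-N2 and N3-C5 are the two bonds to be made. Each of them joins one end of the first molecule to one end of the second, and every atom of both reactants stays in place in the product, with nothing split off. That first molecule is a nitrile imine, a chain of three reacting atoms, C7, N1 and N3. C7 carries a methyl ester group and is triple-bonded to N1, which has the formal positive charge. N3 has the formal negative charge and carries a methyl group. N1-N3 links the two nitrogens on both sides of the arrow. The second molecule is methoxyacetonitrile: C5 carries a methoxymethyl group and is triple-bonded to N2, and N2 is a terminal nitrogen with nothing else on it. The carbon end of the chain, C7, therefore meets the nitrogen end of the nitrile, N2, while the nitrogen end of the chain, N3, meets the carbon end of the nitrile, C5. C7-N1 and N2-C5, both triple bonds on the left, are ring bonds on the right. The product is a triazole, a new five-membered ring of two carbons and three nitrogens with no formal charges left, bearing the ester group on C7, the methyl group on N3 and the methoxymethyl group on C5.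

On geometries from B3LYP-D3(BJ)/def2-SVP throughout: electronic energies in the gas phase, with barriers from the separated molecules. This step's barrier is 8.4 kcal/mol at B3LYP/def2-SVP and 3.2 kcal/mol at B3LYP-D3(BJ)/def2-SVP: it moves by -5.2 kcal/mol. Eight of ten of the 32 steps of its class computed alike show a move between -6.8 kcal/mol and -4.6 kcal/mol, with a median of -5.5 kcal/mol: this step lies inside that span. In eight of ten or more of these steps the class's median, added to the barrier at B3LYP/def2-SVP, gave the barrier at B3LYP-D3(BJ)/def2-SVP to within 1.3 kcal/mol: on a next step of the class computed alike allow for that much. This step's own sum, 2.9 kcal/mol, misses its barrier at B3LYP-D3(BJ)/def2-SVP by 0.3 kcal/mol: within the allowance; taken as it is, the barrier at B3LYP/def2-SVP misses that at B3LYP-D3(BJ)/def2-SVP by 5.2 kcal/mol; this step is one of the 32 steps counted.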